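This case concerns one elementary step, and the discussion is confined to it: `c1c(-n2c(C)nc3cnccc23)ccc([C@H]2CC(N(C[CH:7]=[CH2:1])c3[c:9]c(c(Cl)cc3C2)Cl)=O)c1>>c1c2c(ccn1)n(c(n2)C)-c1ccc([C@@H]2Cc3cc(Cl)c([c:9]4c3N(C[CH:7][CH2:1]4)C(=O)C2)Cl)cc1`. As drawn, C9 is a carbon of the dichlorinated benzene ring and carries an unpaired electron. One neighbour of C9 bears a chlorine atom, and the other bears the amide nitrogen. That nitrogen also carries the allyl group, in which a methylene group links it to C7, and C7 is doubly bonded to the terminal carbon C1. The amide belongs to a seven-membered ring, which bears at its stereocentre an aryl group with a fused heterocycle attached. The drawing shows an attack of an aryl radical on an allyl group that makes a six-membered ring.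

Reading the two sides of the equation, one bond forms, C1-C9, and C1-C7 becomes a single bond. In the product the unpaired electron stands on C7. The new ring contains C9, C1, C7, the methylene carbon, the nitrogen and the aryl carbon bearing that nitrogen.

How long is the double bond before any change, and how far apart are C1 and C9 at the saddle? The calculation yields C1-C7 at 1.33 Å at the path's reactant end. The two bonds in question appear with a C1-C9 distance of 2.34 Å at the saddle and C1-C7 measuring 1.35 Å at the saddle. The optimised structure of the new ring has C1-C9 of length 1.51 Å at the path's product end and C1-C7 measuring 1.48 Å at the end of the path.

How high does the barrier lie, and where does the step finish? For the energies, the zero is the reactant-side minimum, with gas-phase electronic energy. OrbMol v2 (a neural network potential) supplied energies and geometries. The step has a barrier of 2.3 kcal/mol. It comes with a -41.5 kcal/mol reaction energy between the minima at either end. A single initial conformer stands behind the barrier. The potential approximates ωB97M-V in def2-TZVPD.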